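The exam question asks how the step `Clc1ccc([N:4]=[N+:1]=[N-:3])cc1.C[C:7](C)=[CH:6]CC#N>>C[C:7]1(C)[N:4](c2ccc(Cl)cc2)[N:1]=[N:3][C@H:6]1CC#N` runs along its path, from the reactant end to the product end, and where its transition state lies. The step drawn here, read from left to right, is a 1,3-dipolar cycloaddition of an azide to an alkene.

The answer starts at the reactant end, with two separate molecules. One is `Clc1ccc([N:4]=[N+:1]=[N-:3])cc1`, a chain of three nitrogen atoms, N4, N1 and N3, on a chlorinated benzene ring. N4 carries that ring, N1 in the middle bears the formal positive charge, and N3 at the open end bears the formal negative charge. The other is `C[C:7](C)=[CH:6]CC#N`. Its double bond joins C7 and C6. C7 carries two methyl groups, and C6 carries one hydrogen and a methylene group that leads on to the cyano group.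

The drawn product, `C[C:7]1(C)[C@H:6](CC#N)[N:3]=[N:1][N:4]1c1ccc(Cl)cc1`, tells which bonds have to change. N4 is bonded to C7 there, and N3 to C6, and these are the two new bonds, N4-C7 and N3-C6. N4-N1 drops to a single bond, and so does C7-C6. The product holds a ring of five atoms, three nitrogen atoms in a row and two carbon atoms. The chlorinated benzene ring stays on N4, the two methyl groups stay on C7, and the methylene group stays on C6.

Following the new bonds along the path calls for numbers. The level is B3LYP-D3(BJ)/def2-SVP in the gas phase, the energies are given in electronic energy and a barrier is counted from the complex of the two partners, unless something else is named. Bond orders are Wiberg bond orders in the IAO basis.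

The atoms to look at are N4 and C7, and N3 and C6: once 4% of the stretch of the path in which the bonds change lies behind, the electronic energy at B3LYP-D3(BJ)/def2-SVP in the gas phase has come to 12.6 kcal/mol above the complex of the two partners; N4-C7 measures 2.54 Å (bond order 0.06), N3-C6 measures 2.52 Å (0.06).

Where does the transition state lie? The transition state comes at 41% of the stretch of the path in which the bonds change. How far have the two forming bonds come by their bond orders at that point? The two forming bonds have made 35% of their change in bond order at the transition state, on average: by that measure (under 40% early, over 60% late) it is early; where it lies on the way, in per cent of the stretch, is another measure. How high is the barrier? The calculation has a barrier of 21.4 kcal/mol in electronic energy above the complex of the two partners at B3LYP-D3(BJ)/def2-SVP in the gas phase, and next to it a barrier of 26.2 kcal/mol in electronic energy above the complex of the two partners at ωB97M-V/def2-TZVP//B3LYP-D3(BJ)/def2-SVP in the gas phase.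

What do N4-C7 and N3-C6 look like at the transition state? Once 41% of the stretch of the path in which the bonds change lies behind, the electronic energy at B3LYP-D3(BJ)/def2-SVP in the gas phase has come to 21.4 kcal/mol above the complex of the two partners; N4-C7 measures 2.21 Å (bond order 0.29), N3-C6 measures 2.09 Å (0.39). From the point at 41% of that stretch the energy has 37.1 kcal/mol yet to fall to the minimum at the product end of the path. Over the step the calculation finds a reaction energy of -15.7 kcal/mol in electronic energy between the minima at the two ends of the path at B3LYP-D3(BJ)/def2-SVP in the gas phase.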